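I start with the drawing: `CC(=O)c1ccc([C:4]([CH2:6][O:9][CH:8]=[CH2:2])=[CH2:5])cc1`. I read it from the left. An acetyl group sits on a benzene ring, and opposite it on that ring stands C4. C4 carries the ring and has two further neighbours, C5 and C6. C5 is a methylene end, double-bonded to C4. C6 is a methylene group, single-bonded to C4 and joined to O9. O9 is bonded to C8. C8 is double-bonded to C2, and C2 is a methylene end as well. So the chain runs C5, C4, C6, O9, C8, C2, and both of its ends are unsubstituted methylene carbons. The only substituent on the chain is the aryl group, and it sits on C4, the middle atom of the three-carbon unit.

Now the change as drawn: `CC(=O)c1ccc([C:4]([CH2:6][O:9][CH:8]=[CH2:2])=[CH2:5])cc1>>CC(=O)c1ccc([C:4](=[CH2:6])[CH2:5][CH2:2][CH:8]=[O:9])cc1`. C2-C5 forms. O9-C6 breaks. C8-O9 rises to a double bond. C6-C4 rises to a double bond. C2-C8 drops to a single bond. C4-C5 drops to a single bond. In the product C8 and O9 make an aldehyde group, and C6 is the methylene end on C4.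

So where is the fork? It lies in the shape. Both paths make and break the same bonds. In each, the reacting atoms form a ring of six atoms. I name the paths by that ring. On the chair path the six atoms lie at the saddle point roughly as in the chair form of cyclohexane. On the boat path they lie roughly as in its boat form.

What would one expect from the structures alone? The forecaster reasoned that the boat would suffer from eclipsing across the forming and breaking bonds. The forecaster reasoned that the developing pi systems at the two ends would be poorly aligned in the boat. It argued that the aryl group on C4 would be at neither terminus and would count roughly alike in both shapes. The forecaster thought that the acetyl group should not tell chair from boat to any large extent. The forecaster expected that the chair path would have the lower barrier. It judged that the gap should be the margin of a simple open-chain substrate with no ring constraint. The forecaster guessed one definite figure for that gap.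

The setting, unless another is named: electronic energy, ωB97M-V/def2-TZVP//B3LYP-D3(BJ)/def2-SVP, the gas phase, with a barrier measured from the reactant at its lowest located minimum. On the order of the two paths, the blind forecast that the chair path would have the lower barrier holds: the barrier in electronic energy above the reactant at its lowest located minimum at ωB97M-V/def2-TZVP//B3LYP-D3(BJ)/def2-SVP in the gas phase on the boat path, 35.6 kcal/mol, is higher than that on the chair path, 30.5 kcal/mol. The blind forecast of 5.0 kcal/mol for the gap by which the chair path would lie below the other, both barriers taken in electronic energy above the reactant at its lowest located minimum at ωB97M-V/def2-TZVP//B3LYP-D3(BJ)/def2-SVP in the gas phase, came out 0.1 kcal/mol too small, which counts as a hit.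

I set the two barriers side by side. The chair path is favoured over the boat path, of the paths computed, and the barrier in electronic energy above the reactant at its lowest located minimum at ωB97M-V/def2-TZVP//B3LYP-D3(BJ)/def2-SVP in the gas phase of the boat path lies 5.1 kcal/mol above that of the chair path.

Next I look at the far end of each path. Both paths end at `C=C(CCC=O)c1ccc(C(C)=O)cc1`. The reaction energy in electronic energy between the reactant and the product, each at its lowest located minimum at ωB97M-V/def2-TZVP//B3LYP-D3(BJ)/def2-SVP in the gas phase on the chair path, -17.4 kcal/mol, and that on the boat path, -17.4 kcal/mol, are about the same.

Now I go to the saddle points. The bond orders are of Wiberg's kind, in the IAO basis, at B3LYP-D3(BJ)/def2-SVP. Where on the path does each one stand? The transition state is central in both paths. And the bonds that form and break? The two paths are about the same in the mean share of their change in bond order that the two forming and breaking bonds have made, the share of its change in bond order that C2-C5 has made, the share of its change in bond order that O9-C6 has made and the synchronicity, all at the transition state. I stay with the boat path for one pair of bonds. O9-C6 is further along than C2-C5 at the boat transition state.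

One last pair of barriers remains. The barrier in electronic energy above the reactant at its lowest located minimum at B3LYP-D3(BJ)/def2-SVP in the gas phase on the boat path, 30.7 kcal/mol, is higher than that on the chair path, 25.9 kcal/mol.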